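Student: Can you walk me through this step, `Brc1ccc([CH2:4][C:3][Cl:1])cc1>>Brc1ccc(/[CH:4]=[CH:3]\[Cl:1])cc1`, and tell me what its energy comes to?

Tutor: Start with the groups on the two reacting carbons. C3 carries the chlorine Cl1 and is drawn with two bonds, the mark of a carbene centre. C4, the carbon next to it, is a methylene carbon that bears the benzene ring, and that six-membered ring has a bromine para to the chain. H4 is one of the two hydrogens on C4. The step drawn here, read from left to right, is a 1,2-shift of hydrogen in a singlet carbene. The left side is a single molecule, `[Cl:1][C:3][CH2:4]c1ccc(Br)cc1`, a chlorocarbene joined through C4 to the bromophenyl ring. The right side is also a single molecule, `[Cl:1]/[CH:3]=[CH:4]\c1ccc(Br)cc1`, a chloroalkene bearing that ring on one end of its double bond. The two molecules are isomers. Reading across, H4 has changed its carbon: the H4-C3 bond is new on the product side, and the H4-C4 bond is gone. C4-C3 rises to a double bond. C3 now has a hydrogen where the reactant had none, and C4 is left with one hydrogen of its own. As drawn, the ring on C4 and the chlorine Cl1 on C3 stand cis across the new double bond.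

Both reaction energies are taken between the reactant and the product, each at its lowest located minimum, the reactant side's energy being taken off the product side's; energies, geometries and harmonic frequencies alike come from B3LYP-D3(BJ)/def2-SVP, gas phase; the class is one in which one molecule becomes another; free energies are for ideal gases at 298.15 K, each species at 1 atm. This step's reaction energy is -64.5 kcal/mol in electronic energy and -61.7 kcal/mol in free energy: a correction of +2.8 kcal/mol. By itself the entropy term is +1.2 kcal/mol: no molecule is gained or lost, so little free motion is traded for vibration or back; the remaining +1.6 kcal/mol of the correction comes from zero-point energy and thermal enthalpy. Whatever the class, over 14,077 computed steps in which one molecule becomes another, the largest with 26 non-hydrogen atoms, 0.0 kcal/mol is the median correction, and from -1.7 kcal/mol to +2.8 kcal/mol lie four in five; where no class is known, nothing is added to the electronic reaction energy; keep a margin of 2.8 kcal/mol. Set apart as this class, 117 counted steps show a median correction of +1.7 kcal/mol, with +0.3 kcal/mol to +2.8 kcal/mol for four in five; this step lies at the upper end of that range. The reaction energy in free energy of a further step of this class is estimated by its electronic reaction energy plus 1.7 kcal/mol, the margin being 1.4 kcal/mol, that range's farthest reach from its median; the two margins come from how far the corrections scatter; the error of the level itself is in neither. On this step the coarser rule adds nothing: -64.5 kcal/mol against -61.7 kcal/mol computed, 2.8 kcal/mol apart, inside the coarser rule's margin of 2.8 kcal/mol. The class's rule on this step: -64.5 kcal/mol plus 1.7 kcal/mol gives -62.8 kcal/mol, 1.1 kcal/mol from the computed -61.7 kcal/mol, inside the class's margin of 1.4 kcal/mol; on this step the class's rule is the closer of the two.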